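In the reactant `[H]/[O+:4]=[C-:5]/[C:6]1(O)C(=C)O[C:3]1=O` the carbene carbon C5 bears a hydroxyl group through O4 and is attached to C6, a quaternary carbon of a four-membered lactone. C6 also carries a hydroxyl group, and its ring neighbours are the lactone carbonyl carbon C3 and the carbon that holds the exocyclic methylene group. The product `C=C1O[C:3](=O)[C:5]([OH:4])=[C:6]1O` is a five-membered lactone in which C5 stands between C3 and C6. The drawn structures therefore ask for two events at C3: C3-C5 forms and C3-C6 breaks, while C6-C5 rises to a double bond and O4-C5 drops to a single bond. The reacting atoms C3, C5 and C6 make up a ring of three atoms at the saddle point.

The forecaster pictured the electron pair of the breaking bond sliding into the empty orbital on C5 while C3 bridges both carbons. It reasoned that donation from the hydroxyl group on C5 would stabilise the carbene and make the climb harder. The forecaster argued that an acyl carbon should migrate readily to an electron-deficient centre, and that the opening of the small ring should ease the shift. The forecaster expected a bridge only partly built, with the old bond stretched but intact and the new contact still long. It thought that the breaking bond should be the further along of the two.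

In the optimised saddle point, C3-C6 at the transition state, 1.74 Å, is shorter than C3-C5, 2.08 Å. On the forming contact, the blind forecast of 2.05 Å for C3-C5 at the transition state is 0.03 Å shorter than the calculated value and counts as a hit. The forecast of 1.75 Å for C3-C6 is 0.01 Å longer than the calculated value and counts as a hit. For reference, the calculation has C3-C6 measuring 1.57 Å at the reactant end of the path and C3-C5 measuring 1.47 Å at the product end of the path. How far has each bond come? Here by bond order is meant the Wiberg bond order in the IAO basis, by charge the IAO charge, at B3LYP-D3(BJ)/def2-SVP. The analysis finds that C3-C5 has made 23% of its change in bond order at the transition state and that C3-C6 has made 30% of its change in bond order. Regarding the comparison of the two, the blind forecast that C3-C6 would be further along than C3-C5 at the transition state has the numbers leaning in its favour: they put C3-C6 ahead, though not by enough on every measure for a firm call. As to the location between the two ends, the saddle point is early, and the path runs in one stage.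

How high is the climb? From this point on, energies are given in electronic energy at ωB97M-V/def2-TZVP//B3LYP-D3(BJ)/def2-SVP in the gas phase, unless something else is named, and a barrier is counted from the minimum at the reactant end of the path. The shift of C3 costs a 5.8 kcal/mol barrier in electronic energy above the minimum at the reactant end of the path at ωB97M-V/def2-TZVP//B3LYP-D3(BJ)/def2-SVP in the gas phase. Set against this number, the blind forecast of 9.0 kcal/mol for the barrier in electronic energy above the minimum at the reactant end of the path at ωB97M-V/def2-TZVP//B3LYP-D3(BJ)/def2-SVP in the gas phase lies 3.2 kcal/mol over the calculated value. The step ends with a -71.7 kcal/mol reaction energy in electronic energy between the minima at the two ends of the path at ωB97M-V/def2-TZVP//B3LYP-D3(BJ)/def2-SVP in the gas phase.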